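`COC(=O)O[C:2]1=[CH:6][C@H:7](C)[S:4](=O)(=O)[CH2:5]1>>COC(=O)O[C:2](/[CH:6]=[CH:7]/C)=[CH2:5].O=[S:4]=O`

`C[C@H:7]1[CH:6]=[C:2](C2CCC2)[CH2:5][S:4]1(=O)=O>>C/[CH:7]=[CH:6]/[C:2](C1CCC1)=[CH2:5].O=[S:4]=O`

Taken from left to right as drawn, the one reaction is a cheletropic loss of sulfur dioxide from a 3-sulfolene to a diene and so is the other.

In the methoxycarbonyloxy member and the cyclobutyl member alike, the left-hand side is one molecule, a five-membered ring that carries a sulfonyl group and a methyl substituent. Its ring atoms run S4, C5, C2, C6, C7, and the methyl group stands on C7. The right-hand side holds two molecules: sulfur dioxide, which is S4 with its two oxygen atoms, and an open chain running C5, C2, C6, C7 and on to the methyl carbon. C7-S4 breaks and C5-S4 breaks. Within the carbon chain, C7-C6 rises to a double bond, C2-C5 rises to a double bond, and C6-C2 drops to a single bond. The one group that differs stands on C2. The methoxycarbonyloxy member has a methoxycarbonyloxy group there, attached through an oxygen atom; the cyclobutyl member has a cyclobutyl ring, attached through a ring carbon. On each side of either reaction, this group is bound directly to C2, an atom whose bonds C2-C5 and C6-C2 change. C2 is bonded to C5, one of the two carbon atoms that lose their bond to S4; the other, C7, is reached from C2 through C6.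

Which member has the lower, that is the more negative, reaction energy is said only for differences above 1.0 kcal/mol; reactants and products keep the structures optimised at B3LYP-D3(BJ)/def2-SVP, where their harmonic frequencies are computed as well; right-hand side less left-hand side, taken between the separate, relaxed molecules of the two sides: that is either member's reaction energy; the level B3LYP-D3(BJ)/def2-SVP and the gas phase are common to the four reaction energies; in the free energies the temperature is 298.15 K and each molecule is an ideal gas at 1 atm; two product molecules have more free motion than the one reactant had, and only the free energy counts that gain of entropy.

The methoxycarbonyloxy member has a reaction energy of 6.4 kcal/mol in electronic energy, the cyclobutyl member one of 10.0 kcal/mol; the difference comes to 3.6 kcal/mol, and the lower value belongs to the methoxycarbonyloxy member.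

In free energy the methoxycarbonyloxy member shows a reaction energy of -10.3 kcal/mol, the cyclobutyl member one of -6.4 kcal/mol: a difference of 3.9 kcal/mol, and the methoxycarbonyloxy member lies lower.

Subtracting the methoxycarbonyloxy member's reaction energy from the cyclobutyl member's gives the energy of a formal exchange: the cyclobutyl member's reaction forwards, the methoxycarbonyloxy member's backwards.

The step from electronic energy to free energy changes the reaction energy of the methoxycarbonyloxy member by -16.7 kcal/mol and that of the cyclobutyl member by -16.4 kcal/mol; with its sign, the difference is +3.6 kcal/mol before and +3.9 kcal/mol after the change, 0.3 kcal/mol apart.

From 285 reactions of this class 365 pairs were formed and counted: signs aside, the median is 16.4 kcal/mol for a reaction energy's shift and 0.4 kcal/mol for a difference's change, and 0.8 kcal/mol bounds the change in eight pairs out of ten; 269 pairs can be ranked in electronic energy, and in free energy the ranking is unchanged in 248, reversed in none and lost, as too close, in 21; this pair was itself counted.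

If the pair is a new one of this class, take the difference in free energy to be its value in electronic energy: within 0.8 kcal/mol of that value eight times out of ten; in 248 of the 269 ranked pairs the lower member stays the same; one reaction energy alone shifts by 16.4 kcal/mol in the median, at least double the 0.4 kcal/mol of a difference; the counts compare one setting with the other and give no verdict on the harmonic treatment.

Held against that rule, this pair's difference changes by 0.3 kcal/mol, within the rule's 0.8 kcal/mol; the ranking is the same both times: the methoxycarbonyloxy member lies lower in electronic energy and in free energy.

How often such an estimate holds was counted on some computed cases of the class; for further cases it may hold less often.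

On the same geometries the more reliable ωB97M-V/def2-TZVP gives electronic reaction energies of +15.9 kcal/mol for the methoxycarbonyloxy member and +18.8 kcal/mol for the cyclobutyl member. In free energy that makes +2.4 kcal/mol for the cyclobutyl member, which is uphill, not downhill.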